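A: `[Rh+2:6]<-1<-2<-3<-4(<-[c-]5(C)[c]4(C)[c]3([c]2(C)[c]51C)C)(<-[n:5]1c2ccccn2c(=O)cc1-c1[cH:4]cc(OC)c(OC)c1)[O:3]C(C(C)(C)C)=[O:1]>>[Rh+2:6]<-1<-2<-3<-45(<-[c]6(C)[c-]1([c]4([c]3([c]62C)C)C)C)(<-[n:5]1c(cc(n2ccccc12)=O)-c1cc(OC)c(OC)c[c:4]15)<-[O:3]=C([OH:1])C(C)(C)C` Take it from the far end of the aryl ring, where two methoxy groups sit on neighbouring carbons.

B: Go on round that ring and you reach C4, which carries H4. C4 stands next to the ring carbon that links the aryl group to the fused pair of rings.

A: That pair is two six-membered rings sharing one carbon and one nitrogen, with a carbonyl group in one of them. N5 lies in the same ring as the carbonyl and lends its electrons to Rh6.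

B: And with that we are at the metal. The ligands of Rh6 at the start include pentamethylcyclopentadienyl and pivalate. The five-membered ring holds the metal side-on through all its carbons, each with a methyl group. The carboxylate, with its tert-butyl group, holds Rh6 through O3, and O1 stays off the metal.

A: Where do the figures for this walk come from?

B: The origin of both energies and geometries is OrbMol v2, which is a neural network potential.

A: What takes place in the step?

B: What happens here is a carbon-hydrogen cleavage at rhodium in which a bound carboxylate takes the hydrogen.

A: Which bonds are involved?

B: By the drawing, Rh6-C4 and H4-O1 form, and C4-H4 breaks.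

A: Where does this step stand in the cycle?

B: This is a single step of the cycle, from a complex treated as already formed.

A: Does the barrier count the opening of the chelate?

B: Opening the carboxylate chelate comes before this step and is not in the barrier.

A: What charge does the whole complex carry?

B: The system holds one positive charge, and no counterion was included.

A: What about C4 and the metal at the start?

B: It is not drawn, but at the start C4 is in contact with Rh6. At the saddle point Rh6-C4 comes to 2.19 Å; it is 2.50 Å at the start and 2.03 Å at the end.

A: And the path of H4?

B: C4-H4 is 1.09 Å at the start and 1.34 Å at the saddle point. H4-O1 moves from 1.30 Å in the transition structure to 0.98 Å at the end. The angle C4-H4-O1 measures 169° at the transition state.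

A: At the end Rh6, N5, C4 and the two linking carbons form a five-membered ring. How does that ring take shape?

B: The angle N5-Rh6-C4 is 76° in the transition state and 78° at the end. The angle O3-Rh6-C4 is 99° at the saddle.

A: And O3, now the carbonyl oxygen of pivalic acid with the former H4 on O1?

B: Rh6-O3 reads 2.10 Å at the saddle point, against 2.06 Å at the start and 2.17 Å at the end.

A: How were the energies prepared?

B: OrbMol v2 aims to copy ωB97M-V/def2-TZVPD, and a small network taught at this level on similar steps corrected the electronic energies.

A: Where is the zero?

B: Barriers start from the starting form, as gas-phase electronic energy. The path passes through a saddle point 7.3 kcal/mol above the start. The path started from one initial conformer.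

A: Where does it finish?

B: Counted from the start, the final form is 7.1 kcal/mol lower. The final form faces a return barrier of 14.4 kcal/mol.

A: And the moving hydrogen, how is its zero-point energy treated?

B: Electronic energies include no zero-point energy, and a hydrogen moves in this step.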